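Let us read the bonds that change off the drawing: `C/[CH:13]=[CH:4]/[CH2:2][O:10][c:3]1[cH:8][cH:12][c:5](C)[cH:7][cH:9]1>>C[C@@H:13]([CH:4]=[CH2:2])[C@@H:8]1[C:3](=[O:10])[CH:9]=[CH:7][C:5](C)=[CH:12]1`. On the left we have an aryl ether, a para-methyl benzene ring whose oxygen carries a crotyl chain. On the right the ring is a cyclohexadienone with a branched butenyl group next to the carbonyl carbon. One bond forms, C8-C13, and one bond breaks, O10-C2. The transition state has the chair shape.

The IAO charges on the labelled atoms, at B3LYP-D3(BJ)/def2-SVP, in e, each at the reactant end of the path, at the transition state and at the product end: C8 -0.17, -0.17, -0.16; C3 0.20, 0.27, 0.35; O10 -0.33, -0.45, -0.41; C2 -0.04, -0.16, -0.29; C4 -0.16, -0.16, -0.11; C13 -0.12, -0.04, -0.07; C12 -0.14, -0.15, -0.13; C5 0.00, 0.00, 0.00; C7 -0.14, -0.14, -0.11; C9 -0.20, -0.19, -0.19.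

C2 is the methylene carbon of the chain, bonded to the ether oxygen O10 on the left and a terminal alkene carbon on the right, and O10 ends as the carbonyl oxygen. In the calculation, the two largest shifts toward negative charge among the labelled atoms on the way to the transition state are C2's and O10's: 0.12 e and 0.12 e. About half of the shift in charge on the labelled atoms is done by the transition state.

Once more in the order reactant end of the path, transition state, product end, the bonds that change have these Wiberg orders (IAO basis, at B3LYP-D3(BJ)/def2-SVP): C8-C13 0.00, 0.36, 0.92; O10-C2 0.94, 0.25, 0.00; C3-O10 1.06, 1.48, 1.79; C2-C4 1.02, 1.57, 1.97; C8-C3 1.34, 1.17, 0.96; C4-C13 1.92, 1.37, 1.02; C8-C12 1.48, 1.26, 1.03; C3-C9 1.38, 1.17, 1.07; C12-C5 1.38, 1.56, 1.77; C5-C7 1.43, 1.24, 1.11; C7-C9 1.42, 1.62, 1.76.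

O10-C2 is the ether link between the oxygen and the allylic methylene group, and C8-C13 joins an ortho carbon of the ring to the methyl-bearing alkene carbon of the chain. For these two bonds we find that at the transition state O10-C2, which breaks, has gone through 74% of its change in bond order, the most among the bonds that form or break, and C8-C13, which forms, through 39%, the least. Over the bonds that form or break (C8-C13 and O10-C2), and not over those that only change their order, the synchronicity at the transition state comes to 0.69; at 1 all of them would have gone through the same share of their change in bond order.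

C2 keeps its neighbour C4 on both sides of the drawing, and O10 keeps the ring carbon C3. Added up over the changing bonds that end at one atom, the Wiberg orders at the reactant end of the path, at the transition state and at the product end come to: C2 (O10-C2 and C2-C4): 1.96, 1.82, 1.97, lowest at the transition state; O10 (O10-C2 and C3-O10): 2.00, 1.73, 1.79, at the transition state neither lowest nor highest by as much as 0.10.

For the passage of the butenyl chain from O10 to the ring carbon C8, the calculation gives a barrier in electronic energy above the reactant at its lowest located minimum at ωB97M-V/def2-TZVP//B3LYP-D3(BJ)/def2-SVP in the gas phase that comes to 39.9 kcal/mol.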